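In `CC(=O)OC[N+:8](=[CH2:3])[CH-:2]/[CH:5]=[CH:9]\[CH3:6]>>CC(=O)OC[N:8]([CH3:3])/[CH:2]=[CH:5]\[CH:9]=[CH2:6]` the bonds to be made and broken are H6-C3, which forms, and H6-C6, which breaks. As drawn, from left to right, this step is a [1,6] shift of hydrogen from a methyl group, cis to the dipole on the far carbon of the vinyl group, to the methylene end of a vinyl azomethine ylide, giving an N-methyl-1-aminodiene. The reactant `[CH2:3]=[N+:8]([CH-:2]/[CH:5]=[CH:9]\[CH3:6])COC(C)=O` carries a formal positive charge on N8 and a formal negative charge on C2. N8 is double-bonded to C3, a methylene carbon with two hydrogens, and singly bonded to C2; its third substituent is an acetoxymethyl group. C2 bears one hydrogen and is singly bonded to C5. C5 and C9 each bear one hydrogen and share the double bond C9-C5. C9 is singly bonded to the methyl carbon C6, and H6 is one of the three hydrogens on C6. In the product `[CH2:6]=[CH:9]/[CH:5]=[CH:2]\[N:8]([CH3:3])COC(C)=O`, N8 is a neutral amine nitrogen and C3 is a methyl carbon with three hydrogens, one of them the former H6, as N8-C3 drops to a single bond. C5-C2 rises to a double bond, C9-C5 drops to a single bond, and C6-C9 rises to a double bond, with two hydrogens remaining on the terminal carbon C6. Gas phase, electronic energies, barriers from the reactant at its lowest located minimum; the geometries come from B3LYP-D3(BJ)/def2-SVP. The barrier of this step: 4.6 kcal/mol at B3LYP-D3(BJ)/def2-SVP; 6.8 kcal/mol at B3LYP-D3(BJ)/def2-TZVP; the move, +2.2 kcal/mol. In its class 127 steps are computed alike, median move +2.2 kcal/mol; between +1.8 kcal/mol and +2.5 kcal/mol fall eight of ten moves: this step lies inside that span. What carries over to a next step computed alike is the barrier at B3LYP-D3(BJ)/def2-SVP plus the class's median, with an allowance of 0.4 kcal/mol, as an estimate of the barrier at B3LYP-D3(BJ)/def2-TZVP: eight of ten or more of the counted steps lay inside. On this step itself the barrier at B3LYP-D3(BJ)/def2-SVP lies 2.2 kcal/mol from the one at B3LYP-D3(BJ)/def2-TZVP; the median added brings it to 6.8 kcal/mol, 0.0 kcal/mol away: within the allowance. This step is not among the 127 steps counted.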